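`[CoH:1]<-1(<-[CH2:2]=[CH:4]1CNc1nc(N)c(s1)C(=O)Nc1onc(C)c1)(<-[C-]#[O+])(<-[C-]#[O+])<-[P:3](C)(C)c1ccccc1`

A: On both sides of the step the long chain on C4 stays whole: a methylene, a secondary amine, a thiazole ring bearing an amino group, an amide, and a methylisoxazole ring at the far end. The ligands other than the alkene and H1 stay on Co1 as well. Here is the step: `[CoH:1]<-1(<-[CH2:2]=[CH:4]1CNc1nc(N)c(s1)C(=O)Nc1onc(C)c1)(<-[C-]#[O+])(<-[C-]#[O+])<-[P:3](C)(C)c1ccccc1>>[Co:1](<-[C-]#[O+])(<-[P:3](C)(C)c1ccccc1)(<-[C-]#[O+])[CH2:2][CH2:4]CNc1sc(c(n1)N)C(Nc1onc(c1)C)=O`

B: What happens here is an insertion of an alkene into a cobalt-hydrogen bond that gives the linear alkyl. What sits on the metal?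

A: At the start Co1 holds dimethylphenylphosphine and two carbon monoxide ligands. H1 and the side-on alkene C2-C4 complete the set. On Co1, P3 starts beside H1. At the start the alkene is already lined up with the bond from Co1 to H1.

B: And which bonds take part?

A: C4-H1 forms, and Co1-H1 and Co1-C4 pass into an agostic contact. Now the method. Both energies and geometries were obtained with OrbMol v2 (a neural network potential); OrbMol v2 approximates ωB97M-V/def2-TZVPD; a small network taught at that level on like steps corrected both geometries and energies.

B: Which spin state was used?

A: All three points were computed with paired spins, as a singlet.

B: The forecaster saw the drawing, the kind of step, the method and a note on the starting form, but no number. The forecaster took the metal for a saturated, electron-rich centre that needed little reorganisation, with H1 swinging toward C4 while C2 tightened onto the cobalt in a compact four-centre saddle point. It counted on a fairly weak cobalt-hydrogen bond and the readily bent spherical orbital of hydrogen to keep the barrier low. It then added a little for the phosphine, a stronger donor than carbonyl, which firmed the metal-hydrogen bond and crowded the site. The branched carbon C4 slowed hydrogen delivery, it reasoned, yet the same substituent loosened the hold on the alkene and won back part of that cost. It pictured the product as a formally unsaturated primary alkyl, helped by an agostic contact or by a donor in the chain. Trading the pi bond and the cobalt-hydrogen bond for a carbon-hydrogen and a cobalt-carbon bond looked moderately downhill to it. It placed the saddle point early to central, with Co1-H1 stretched only a little and C4-H1 still long.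

A: Now the calculation. Counting starts at the starting form, with gas-phase electronic energy. The step passes through a saddle point 1.1 kcal/mol above the start. The barrier rests on one initial conformer.

B: For the barrier the guess came to 8.0 kcal/mol, 6.9 kcal/mol too high. And the end of the step?

A: The second minimum sits 6.0 kcal/mol below the first, and that leaves a return barrier of 7.1 kcal/mol.

B: The guess of -7.0 kcal/mol for end minus start ended up 1.0 kcal/mol too low. How firm is that barrier?

A: One barrier of the step, forward or back, lies near the method's error. Electronic energies hold no zero-point energy, and a hydrogen moves in this step.

B: What does the saddle point look like?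

A: At the saddle point C4-H1 is 1.65 Å, after the step 1.18 Å. For C4-H1 at the saddle point the forecast came to 1.68 Å, 0.03 Å too long. Co1-H1 is 1.47 Å before the step, 1.49 Å at the saddle and 1.72 Å after the step. For Co1-H1 at the transition state the forecast was 1.55 Å, 0.06 Å too long. At the saddle point Co1-C4 comes to 2.13 Å; it is 2.21 Å before the step and 2.20 Å after the step. Co1-C2 is 2.08 Å at the saddle point and 1.96 Å after the step. C4-C2 is 1.37 Å before the step, 1.40 Å at the saddle and 1.49 Å after the step.

B: What angle does it open at the cobalt?

A: At the transition state the angle C2-Co1-H1 comes to 89°.

B: How does P3 sit through all this?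

A: Co1-P3 is 2.18 Å before the step, 2.20 Å at the saddle point and 2.23 Å after the step.

B: What holds the alkyl after the step?

A: At the end H1 and C4 are held by Co1 in an agostic contact that is not drawn.

B: What stays outside this account?

A: Forms with the ligands rearranged were not computed. Just this one step of the cycle was calculated. The calculation did not choose which carbon ends on cobalt; the drawing set it.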